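The bonds to be made and broken in `Brc1cccc[c:8]1[N+:7]#[C-:6]>>Brc1cccc[c:8]1[C:6]#[N:7]` are two: C8-C6 forms and C8-N7 breaks. Every other bond in the drawing stands on both sides of the arrow. The reactant is `[C-:6]#[N+:7][c:8]1ccccc1Br` and the product is `[N:7]#[C:6][c:8]1ccccc1Br`, and the two are isomers: no atom enters and no atom leaves. The benzene ring has six carbons as drawn and carries four hydrogens, a bromine atom and, on the neighbouring carbon, the group that reacts. C8 is the ring carbon that bears this group. In the reactant it is the isocyano group, attached through N7, which bears a formal positive charge, while C6 at its end bears a formal negative charge. In the product it is the cyano group, attached through C6, with N7 at its end and neither atom bearing a formal charge. The triple bond between the carbon and the nitrogen of the group appears in both drawings, so the structures show no change inside the group. What they show is an exchange of partner at C8: N7 on the left of the arrow, C6 on the right. The ring keeps its six carbons, and the bromine stays on its carbon. The drawings fix the two ends of the step and nothing between them. They give no energy and no path. The question that remains is how high the saddle point between these two minima lies.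

Energies are electronic, at B3LYP-D3(BJ)/def2-SVP; the barrier is counted from the minimum at the reactant end of the path; each number in a solvent rests on single points at the gas-phase geometries and is set against the gas phase; 0.5 kcal/mol or less counts as about the same. For this step the calculation arrives at a barrier of 42.3 kcal/mol in the gas phase. Both changing bonds meet at C8, the one atom they share. With the conductor-like model, acetonitrile raises the barrier by 0.2 kcal/mol; toluene raises it by 0.1 kcal/mol: both count as about the same as in the gas phase. The bromine atom on the neighbouring ring carbon belongs to neither changing bond. With SMD, acetonitrile lowers the barrier by 0.4 kcal/mol; toluene lowers it by 0.2 kcal/mol: both count as about the same as in the gas phase. The four ring hydrogens belong to neither changing bond as well. Between the conductor-like model and SMD the barrier differs most for acetonitrile: by 0.6 kcal/mol, SMD's being the lower. By charge is meant the IAO charge. The labelled atoms are C8, the ring carbon next to the carbon bearing bromine, N7, the nitrogen of the group, and C6, the carbon of the group; at these atoms C8-C6 forms and C8-N7 breaks. At the transition state the labelled atoms bear about as much charge, signs aside, as at the reactant end of the path. Of every 100 steps computed alike whose labelled atoms bear about as much charge, signs aside, at the transition state, acetonitrile in the conductor-like model lowers the barrier in 47, leaves it about the same in 35 and raises it in 18: this step is one of the 35 with about the same barrier; in SMD acetonitrile leaves this step's barrier about the same.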